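`C[C:6](C)=[N+:4](C1CC1)[B-:9](F)(F)[CH2:3][CH:8]=[CH2:5]`

How far does one group on N4 move the barrier of this rearrangement? I start from the drawing of the cyclopropyl member: `C[C:6](C)=[N+:4](C1CC1)[B-:9](F)(F)[CH2:3][CH:8]=[CH2:5]>>C[C:6](C)([CH2:5][CH:8]=[CH2:3])[N:4](C1CC1)[B:9](F)F`. I read it atom by atom. N4 carries the cyclopropyl ring, a ring of three carbons. N4 is also bonded to B9 and doubly bonded to C6. B9 holds two fluorines and C3. C3 leads through C8 to the end carbon C5. The six atoms C3, C8, C5, C6, N4 and B9 make up a ring in this step. C5-C6 forms and C3-B9 breaks. C3-C8 rises to a double bond, and C5-C8 and N4-C6 each drop to a single bond.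

The second member is `[CH2:5]=[CH:8][CH2:3][B-:9](F)(F)[N+:4](CC)=[C:6](C)C`. The one change is an ethyl group in place of the cyclopropyl group on N4. N4 stands in neither the bond that forms nor the bond that breaks. It is next to B9 and next to C6, and each of those two atoms changes a partner.

So two questions are open. What happens to the barrier? Which bond at the saddle point responds to the change, if either does?

I need the energy convention now: unless something else is named, barriers are counted from the reactant at its lowest located minimum and given in electronic energy, in the gas phase, at ωB97M-V/def2-TZVP//B3LYP-D3(BJ)/def2-SVP. From the cyclopropyl member to the ethyl member the barrier in electronic energy above the reactant at its lowest located minimum at ωB97M-V/def2-TZVP//B3LYP-D3(BJ)/def2-SVP in the gas phase goes up by 3.5 kcal/mol, from 13.6 kcal/mol to 17.1 kcal/mol.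

Now the saddle points. The charges are IAO charges and the bond orders are of Wiberg's kind, in the IAO basis, at B3LYP-D3(BJ)/def2-SVP. The transition state is central in both members.

Each of the two bonds ends at a neighbour of N4. I open with the breaking bond, C3-B9, and read the forming bond beside it. The cyclopropyl saddle point shows 2.07 Å for C5-C6 and 1.84 Å for C3-B9 at the transition state of the cyclopropyl member. The ethyl saddle point shows 2.06 Å for C5-C6 and 1.88 Å for C3-B9 at the transition state of the ethyl member. For the breaking bond, C3-B9 at the transition state of the cyclopropyl member, 1.84 Å, is shorter than that bond at the transition state of the ethyl member, 1.88 Å.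

What about C5-C6 and the charges on the reacting atoms? The two members are about the same in the C5-C6 distance, the charge on C5, the charge on C3, the charge on B9 and the charge on C6, all at the transition state.

Where does the step end? In the drawn product, C6 holds C5, and B9 keeps N4 and its two fluorines. The reaction energy in electronic energy between the reactant and the product, each at its lowest located minimum at ωB97M-V/def2-TZVP//B3LYP-D3(BJ)/def2-SVP in the gas phase for the cyclopropyl member, -16.5 kcal/mol, is lower than that for the ethyl member, -13.6 kcal/mol.

I return to the two barriers once, at the level of the geometry. The barrier in electronic energy above the reactant at its lowest located minimum at B3LYP-D3(BJ)/def2-SVP in the gas phase for the cyclopropyl member, 10.0 kcal/mol, is lower than that for the ethyl member, 13.0 kcal/mol.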